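In `C[B:5](C)[CH2:2]/[CH:7]=[CH:6]\c1ccc(Cl)cc1>>C[B:5](C)[C@@H:6](c1ccc(Cl)cc1)[CH:7]=[CH2:2]` one bond has to be made, B5-C6, and one has to be broken, B5-C2. As drawn, from left to right, this step is a 1,3-borotropic shift of an allylboron compound. The reactant `C[B:5](C)[CH2:2]/[CH:7]=[CH:6]\c1ccc(Cl)cc1` is a neutral organoborane: B5 carries two methyl groups and the methylene carbon C2, three bonds to carbon in all, and the drawing gives boron no charge and no fourth substituent. C2 is joined to C7, and C7 is joined by a double bond, drawn cis, to C6. C6 carries one hydrogen and a benzene ring, and that ring has a chlorine atom para to C6. C7 carries one hydrogen and stands between the two carbons that exchange boron. B5 and C7 share no bond in either drawn structure. The two methyl groups stay on B5 on both sides of the arrow, and the chlorinated ring stays on C6; none of the bonds within these groups changes. Between the three carbons, the position of the double bond changes. C2-C7 rises to a double bond, and C7-C6 drops to a single bond. The reactant holds no stereocentre as drawn. In the product `[CH2:2]=[CH:7][C@@H:6]([B:5](C)C)c1ccc(Cl)cc1`, the new bond joins B5 to C6, and C2 is a methylene end, doubly bonded to C7. C6 now bears boron, hydrogen, the chlorinated ring and C7, four different groups, and the product is drawn with one defined configuration at that carbon. Electronic energies in the gas phase, barriers from the reactant at its lowest located minimum; both levels on geometries from B3LYP-D3(BJ)/def2-SVP. 16.8 kcal/mol at B3LYP-D3(BJ)/def2-SVP, 18.7 kcal/mol at B3LYP-D3(BJ)/def2-TZVP: this step's barrier moves by +1.9 kcal/mol between the two. For that change the class's median is +2.2 kcal/mol over 87 steps computed alike; eight of ten lie between +1.6 kcal/mol and +2.8 kcal/mol; this step lies inside that span. In eight of ten or more of these steps the class's median, added to the barrier at B3LYP-D3(BJ)/def2-SVP, gave the barrier at B3LYP-D3(BJ)/def2-TZVP to within 0.6 kcal/mol: on a next step of the class computed alike allow for that much. This step's own sum, 19.0 kcal/mol, misses its barrier at B3LYP-D3(BJ)/def2-TZVP by 0.3 kcal/mol: within the allowance; with nothing added the two barriers lie 1.9 kcal/mol apart; this step is one of the 87 steps counted.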